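The bonds to be made and changed are read from `COC(OC)[C:3](=[C:5]=[O:4])[C:1](C)=[O:2].[CH2:6]=[O:10]>>COC(OC)[C:3]1=[C:1](C)[O:2][CH2:6][O:10][C:5]1=[O:4]`: O2-C6 and C5-O10 form, O2-C1, C3-C5 and C6-O10 each drop to a single bond, and C1-C3 rises to a double bond. As drawn, from left to right, this step is a [4+2] cycloaddition of an alpha-oxoketene with a carbonyl compound to a 1,3-dioxin-4-one. The left side holds two molecules. The first, `COC(OC)[C:3](=[C:5]=[O:4])[C:1](C)=[O:2]`, is the alpha-oxoketene: C3 is double-bonded to C5, C5 is double-bonded to O4, and C3 also carries the acetyl carbon C1, whose carbonyl oxygen is O2. The second, `[CH2:6]=[O:10]`, is formaldehyde, with C6 double-bonded to O10 and two hydrogens on C6. The right side holds the single molecule `COC(OC)[C:3]1=[C:1](C)[O:2][CH2:6][O:10][C:5]1=[O:4]`. This molecule has one six-membered ring. The ring runs C3, C1, O2, C6, O10, C5 and back to C3. At C1 sits a methyl group, and at C3 a dimethoxymethyl group: one carbon with one hydrogen and two methoxy groups. In the ring, C6 is the methylene link between O2 and O10, and C5 carries O4 outside the ring. A reaction energy is the difference between the separate, relaxed molecules of the two sides; the energies are electronic, in the gas phase; the geometries come from B3LYP-D3(BJ)/def2-SVP and stay the same at both levels. For this step the calculation gives a reaction energy of -37.9 kcal/mol at M06-2X/def2-TZVP and of -35.4 kcal/mol at ωB97M-V/def2-TZVP: the reaction energy shifts by +2.5 kcal/mol. Among the 473 steps counted for this class, shifts run from +1.2 kcal/mol to +2.5 kcal/mol in eight cases of ten, with a median of +1.9 kcal/mol; among those counted, this step lies at the upper end of that span. For a further step of this class, add 1.9 kcal/mol to the value at M06-2X/def2-TZVP, and the result estimates its reaction energy at ωB97M-V/def2-TZVP, with a margin of 0.7 kcal/mol (how far the span above reaches from its median); that margin is on the change of level alone. Applied to this step, the rule turns -37.9 kcal/mol into -36.0 kcal/mol (plus 1.9 kcal/mol); the value computed at ωB97M-V/def2-TZVP is -35.4 kcal/mol, 0.6 kcal/mol away, inside the margin.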